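The question is which bonds change in `CCC=[C:4]=[O:1].C[C:7](F)=[C:8]=O>>CC/C=[C:4]1\[O:1][C:8](=O)[C@@:7]1(C)F`, what sits at the reacting atoms, and how high the barrier of this step is.

As drawn, from left to right, this step is a [2+2] cycloaddition of two ketenes to a 4-alkylidene beta-lactone (the diketene type).

Two bonds have to be made, C7-C4 and C8-O1, and no bond breaks. C7-C8 and C4-O1 are double bonds in the reactants, and each drops to a single bond.

One molecule, `CCC=[C:4]=[O:1]`, is ethylketene. Its cumulated chain runs from the carbon bearing the ethyl group and one hydrogen, through C4, to O1. C4 is the central carbon of that chain, doubly bonded on one side to O1 and on the other to the ethyl-bearing carbon. O1 is the terminal oxygen and bears nothing else.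

The other molecule, `C[C:7](F)=[C:8]=O`, is also a ketene. Its chain runs from C7, through C8, to an unlabelled oxygen. C7 is the substituted end and carries a methyl group and a fluorine atom. C8 is the central carbon.

Each ketene therefore brings a different pair of atoms to the reaction. The ethyl partner brings its central carbon and its oxygen, and the other partner brings its substituted end and its central carbon.

New in the product is a four-membered ring of C4, O1, C8 and C7. C4 keeps its double bond to the ethyl-bearing carbon, which now stands outside the ring, and C8 keeps its double bond to oxygen as a ring carbonyl group. O1 is now the ring oxygen, with two single bonds. C7 now bears four different groups: methyl, fluorine, C4 and C8. It is drawn with a defined configuration.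

Geometries from B3LYP-D3(BJ)/def2-SVP; on them electronic energies in the gas phase, barriers from the separated molecules.

This step's barrier reads 14.4 kcal/mol at M06-2X/def2-TZVP and 14.0 kcal/mol at ωB97M-V/def2-TZVP, a move by -0.4 kcal/mol.

Over 266 steps of the class, computed alike, that change has a median of -0.9 kcal/mol; its middle eight tenths run from -1.8 kcal/mol to -0.3 kcal/mol: this step lies inside that span.

What to allow for on a next step of this class computed alike: 0.9 kcal/mol around the barrier at M06-2X/def2-TZVP with the class's median added, as in eight of ten or more of these steps.

For this step the sum is 13.5 kcal/mol and the barrier at ωB97M-V/def2-TZVP 14.0 kcal/mol: 0.5 kcal/mol apart, within the allowance.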